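Start with what sits on the reacting atoms. In the diene `[CH2:7]=[CH:1]/[CH:2]=[CH:5]/C(C)=O` an acetyl group hangs on C5, while the other terminus C7 is a plain methylene end. In the aldehyde `COC(=O)[CH:9]=[O:6]` the carbonyl carbon C9 carries a methyl ester group and O6 is its oxygen. C5-C9 forms and C7-O6 forms, so a ring of six atoms closes, giving `COC(=O)[C@H]1OCC=C[C@@H]1C(C)=O`; the transition state is the exo one.

The forecaster reasoned that the acetyl group drains electron density from the terminus that has to attack the carbonyl carbon. It reasoned that both partners are then short of electrons, so the barrier should lie above that of a matched pair. The diene would also have to reach its s-cis arrangement. For the reaction energy, the forecaster argued that trading two pi bonds for two sigma bonds should pay, but that a strong carbonyl pi bond would be given up. It thought that the acetyl group would give up its conjugation with the diene.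

Convention for these notes: what follows is electronic energy at ωB97M-V/def2-TZVP on geometries from B3LYP-D3(BJ)/def2-SVP in the gas phase wherever nothing else is named, with each barrier counted from the separated molecules. The calculation gives a barrier of 18.4 kcal/mol in electronic energy above the separated molecules at ωB97M-V/def2-TZVP//B3LYP-D3(BJ)/def2-SVP in the gas phase. The blind forecast of 26.0 kcal/mol for the barrier in electronic energy above the separated molecules at ωB97M-V/def2-TZVP//B3LYP-D3(BJ)/def2-SVP in the gas phase came out 7.6 kcal/mol too high. For the whole step the calculation gives a reaction energy of -29.0 kcal/mol in electronic energy between the separate, relaxed molecules of the two sides at ωB97M-V/def2-TZVP//B3LYP-D3(BJ)/def2-SVP in the gas phase, and the blind forecast of -20.0 kcal/mol for the reaction energy in electronic energy between the separate, relaxed molecules of the two sides at ωB97M-V/def2-TZVP//B3LYP-D3(BJ)/def2-SVP in the gas phase came out 9.0 kcal/mol too high.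

Now the kinds of energy, same saddle point throughout. As the calculation has it, going from electronic energy to electronic energy with zero-point energy raises the barrier by 2.3 kcal/mol. Likewise, going from electronic energy to enthalpy raises the barrier by 1.2 kcal/mol. The free energy is the next kind: the calculation gives a barrier of 34.7 kcal/mol in free energy (harmonic, 1 atm) above the separated molecules at ωB97M-V/def2-TZVP//B3LYP-D3(BJ)/def2-SVP in the gas phase. With the other treatment of the low modes it gives a barrier of 35.3 kcal/mol in free energy (low modes after Grimme, 1 atm) above the separated molecules at ωB97M-V/def2-TZVP//B3LYP-D3(BJ)/def2-SVP in the gas phase. The standard state of a free energy for dissolved species is a fixed reference concentration of one mole per litre for each species, in place of a reference pressure. Changing the standard state, the calculation gives a barrier of 33.4 kcal/mol in free energy (low modes after Grimme, 1 M) above the separated molecules at ωB97M-V/def2-TZVP//B3LYP-D3(BJ)/def2-SVP in the gas phase.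

Then the starting point of the count. From the other zero the calculation gives a barrier of 21.7 kcal/mol in electronic energy above the complex of the two partners at ωB97M-V/def2-TZVP//B3LYP-D3(BJ)/def2-SVP in the gas phase. In free energy it gives a barrier of 25.1 kcal/mol in free energy (low modes after Grimme, 1 atm) above the complex of the two partners at ωB97M-V/def2-TZVP//B3LYP-D3(BJ)/def2-SVP in the gas phase.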